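Notes to self on this step: `FC(F)(F)[C:5](C(F)(F)F)=[O+:3][O-:7].[OH2:6]>>FC(F)(F)[C:5](C(F)(F)F)([O:3][OH:7])[OH:6]`.

The forecaster reasoned that the two trifluoromethyl groups on C5 would dominate the picture. As drawn, from left to right, this step is a gas-phase addition of the O-H bond of a single water or alcohol molecule across a carbonyl oxide. Partner A is `[O-:7][O+:3]=[C:5](C(F)(F)F)C(F)(F)F`, which bears O3, C5 and O7, and partner B is `[OH2:6]`, which bears H6 and O6.

Reading the drawing before going on: C5 carries the two trifluoromethyl groups and a double bond to O3. O3 has a formal plus charge and is bonded to O7, which has a formal minus charge. Partner B is just O6 with two hydrogens, and H6 is one of them. On the right both formal charges are gone. C5 now carries O6 as a hydroxyl group, and the chain through O3 to O7 ends in H6. Two bonds form, C5-O6 and O7-H6, and one breaks, O6-H6. C5-O3 drops to a single bond.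

Back to the forecaster's line of thought. It reasoned that the pull of those groups would make C5 a much harder electrophile and that the attack of O6 would meet little resistance. The same pull should drain charge from O7, and that oxygen would then be a poorer proton acceptor. The forecaster concluded that the proton transfer would trail the carbon-oxygen bond. The O6-H6 bond should then be only modestly stretched at the transition state, and the O7-H6 contact should still be long. The carbon-oxygen bond should be only partly formed as well, and the transition state as a whole should be early. The forecaster reasoned that the electrophilic carbon would offset the cost of the cyclic arrangement and that the loss of entropy on joining two molecules into one would supply the main part of the free-energy barrier.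

Now the calculation, one bond at a time. Start with the bond that has to break. Partner B comes in with O6-H6 measuring 0.97 Å at the reactant end of the path, and next comes O6-H6 measuring 1.03 Å at the transition state. The forecast of 1.10 Å for O6-H6 came out 0.07 Å too long, which counts as a hit.

Over to the oxygen that receives the hydrogen. The optimised structure has O7-H6 measuring 1.64 Å, and the path goes on to O7-H6 measuring 0.97 Å at the product end of the path. The blind forecast of 1.45 Å for O7-H6 at the transition state came out 0.19 Å too short.

The link between the partners is still open to check. Here the saddle point has C5-O6 measuring 2.02 Å, and the path goes on to C5-O6 measuring 1.38 Å at the product end of the path.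

What moves in the saddle point itself? The calculation finds a single imaginary frequency of 279i cm-1. O7-H6 makes up 64% of the stretching of the three forming and breaking bonds in the imaginary mode, C5-O6 makes up 31% of the stretching of the three forming and breaking bonds in the imaginary mode, and O6-H6 makes up 5% of the stretching of the three forming and breaking bonds in the imaginary mode.

How far have the bonds come? Bond orders are Wiberg bond orders in the IAO basis and charges are IAO charges, at B3LYP-D3(BJ)/def2-SVP. The three bonds on the drawn list stand with C5-O6 with a bond order of 0.32 at the transition state, O7-H6 with a bond order of 0.18 and O6-H6 with a bond order of 0.69. The old double bond of the carbonyl oxide unit shows C5-O3 with a bond order of 1.43. In terms of progress, C5-O6 stands at 28% of its change in bond order, and O7-H6 stands at 20% of its change in bond order. Likewise O6-H6 stands at 20% of its change in bond order. The three forming and breaking bonds have made 23% of their change in bond order on average. On the look of the transition state: the blind forecast that the transition state would be early holds: this is an early transition state. For the record, the calculation also has a synchronicity of 0.89 at the transition state, and along the path the bonds change in one stage.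

Which way does charge move between the partners? Partner B has given up 0.14 e of charge at the transition state, and partner A has taken up 0.14 e of charge at the transition state. The attacking oxygen shows -0.66 e on O6 at the reactant end of the path, and next comes -0.57 e on O6 at the transition state. The frontier orbitals of the pair are worth writing down too: partner B has the HOMO of partner B at -7.9 eV at B3LYP-D3(BJ)/def2-SVP, and partner A has the LUMO of partner A at -4.1 eV at B3LYP-D3(BJ)/def2-SVP. The gap from the HOMO of partner B to the LUMO of partner A at B3LYP-D3(BJ)/def2-SVP, 3.9 eV, is smaller than the gap from the HOMO of partner A to the LUMO of partner B at B3LYP-D3(BJ)/def2-SVP, 9.3 eV.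

Now for the energies. Unless something else is named, an energy here is a free energy (harmonic, 1 M) at ωB97M-V/def2-TZVP on geometries from B3LYP-D3(BJ)/def2-SVP in the gas phase, and a barrier is counted from the separated molecules. Getting the partners into shape comes at a price, and the electronic distortion energy of partner A at B3LYP-D3(BJ)/def2-SVP in the gas phase, 15.9 kcal/mol, is larger than that of partner B, 2.2 kcal/mol. Next comes an electronic interaction energy of -25.7 kcal/mol between the two distorted partners at the transition state at B3LYP-D3(BJ)/def2-SVP in the gas phase. For the step as a whole there is a reaction energy in free energy (harmonic, 1 M) between the separate, relaxed molecules of the two sides at ωB97M-V/def2-TZVP//B3LYP-D3(BJ)/def2-SVP in the gas phase that comes to -48.9 kcal/mol.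

The last question is how high the climb is. With the saddle point and the minima on both sides kept as optimised at B3LYP-D3(BJ)/def2-SVP, the barrier in free energy (harmonic, 1 M) above the separated molecules in the gas phase comes to 3.0 kcal/mol at B3LYP-D3(BJ)/def2-SVP, 7.5 kcal/mol at M06-2X/def2-TZVP, 10.0 kcal/mol at PBE0-D3(BJ)/def2-TZVP and 7.0 kcal/mol at ωB97M-V/def2-TZVP. The blind forecast of 10.0 kcal/mol for the barrier in free energy (harmonic, 1 M) above the separated molecules at ωB97M-V/def2-TZVP//B3LYP-D3(BJ)/def2-SVP in the gas phase came out 3.0 kcal/mol too high.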